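A student asks: what happens, bond by bond, when this fluorinated alcohol meets this carbonyl oxide?

Good question, and we can start with what the drawings hold. In the carbonyl oxide `N#CC[C:9](CC#N)=[O+:5][O-:6]`, C9 carries two identical arms, each a methylene group ending in a cyano group, and C9 is double-bonded to O5. O5 bears a formal positive charge and is joined to O6, which bears a formal negative charge. In the alcohol `Fc1c(F)c(F)c(C[OH:8])c(F)c1F`, O8 carries H8 on one side and, on the other, a methylene group attached to a benzene ring with five fluorine atoms. The product is drawn as `N#CC[C:9](CC#N)([O:5][OH:6])[O:8]Cc1c(F)c(F)c(F)c(F)c1F`.

As drawn, from left to right, this step is an addition of the O-H bond of a single water or alcohol molecule across a carbonyl oxide, computed in the gas phase.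

Now compare the two sides atom by atom. C9-O8 forms, O6-H8 forms, and O8-H8 breaks: two new bonds, one lost. C9-O5 drops to a single bond. H8 starts on O8 and ends on O6, which stays attached to O5. C9 ends with four single bonds, to the two methylene carbons, to O5 and to O8, and the formal charges on O5 and O6 are gone. The drawings leave the energies and the timing of these changes open, and for those we turn to the calculation.

What follows is electronic energy at B3LYP-D3(BJ)/def2-SVP in the gas phase, with each barrier counted from the complex of the two partners, wherever nothing else is named. For the bonds, bond orders are Wiberg bond orders in the IAO basis.

Look at C9-O8, O6-H8 and O8-H8 on the climb. The calculation finds that the point at 25% of the stretch of the path in which the bonds change has an electronic energy at B3LYP-D3(BJ)/def2-SVP in the gas phase of 9.0 kcal/mol above the complex of the two partners, with 2.07 Å for C9-O8 (bond order 0.27), 1.54 Å for O6-H8 (0.22), 1.04 Å for O8-H8 (0.65).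

Where on the path does the transition state lie? The transition state is reached at 30% of the stretch of the path in which the bonds change.

How far have the bond changes come there? Judged by how far the bond changes have come at the transition state, 25% on average (under 40% early, over 60% late), the transition state is early; the per cent of the stretch says where it lies on the way, which is another measure.

How high is the climb? The step has a barrier that comes to 9.0 kcal/mol in electronic energy above the complex of the two partners at B3LYP-D3(BJ)/def2-SVP in the gas phase. Beside it stands a barrier that comes to 8.0 kcal/mol in electronic energy above the complex of the two partners at ωB97M-V/def2-TZVP//B3LYP-D3(BJ)/def2-SVP in the gas phase.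

Do O6-H8 and O8-H8 change together or one after the other? Along the path O6-H8 and O8-H8 change together. At the transition state, O6-H8 and O8-H8 are about equally far along.

And where does C9-O8 reach its midpoint on the stretch? C9-O8 is half changed at 42% of the stretch of the path in which the bonds change.

What about its two neighbours, O6-H8 and O8-H8? O6-H8 is half changed at 41% of that stretch, and O8-H8 is half changed at 42% of that stretch.

The path runs in one stage.

Now return to C9-O8, O6-H8 and O8-H8 on the other side of the transition state. In the calculation, the point at 98% of the stretch of the path in which the bonds change has an electronic energy at B3LYP-D3(BJ)/def2-SVP in the gas phase of 25.4 kcal/mol below the complex of the two partners, with 1.44 Å for C9-O8 (bond order 0.93), 0.98 Å for O6-H8 (0.79), 1.83 Å for O8-H8 (0.07).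

At 98% of that stretch the path is not yet at its end: the energy there lies 7.6 kcal/mol above the minimum at the product end of the path. The calculation gives a reaction energy that comes to -33.0 kcal/mol in electronic energy between the minima at the two ends of the path at B3LYP-D3(BJ)/def2-SVP in the gas phase.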